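`C[C:1](=[CH2:8])[C:4](F)=[CH2:3].CN(C)C(=O)C[CH:6]=[O:9]`

Notes to self on this one. Start with what sits where. C1 carries a methyl group and C4 a fluorine, and the two are bonded to each other. Each also bears a methylene end: C8 on C1 and C3 on C4. In the other molecule C6 is the aldehyde carbon, double-bonded to O9, and its neighbouring methylene leads to the dimethylamide group. As drawn: `C[C:1](=[CH2:8])[C:4](F)=[CH2:3].CN(C)C(=O)C[CH:6]=[O:9]>>CN(C)C(=O)C[C@@H:6]1[CH2:8][C:1](C)=[C:4](F)[CH2:3][O:9]1`.

As drawn, from left to right, this step is a hetero-Diels-Alder reaction of a diene with a heterodienophile.

C8-C6 forms and C3-O9 forms. C1-C4 rises to a double bond, while C8-C1, C4-C3 and C6-O9 each drop to a single bond. The product ring has six atoms: C6, C8, C1, C4, C3 and O9.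

What would one expect from the structures alone? The forecaster reasoned that the dimethylamide group would exert little pull on C6. It reasoned that the methyl on C1 would enrich the diene slightly. The forecaster thought the fluorine on C4 would leave the barrier near that of a plain diene. The forecaster expected this aldehyde to need a bit more than an activated all-carbon partner. The forecaster argued that a strong carbonyl pi bond would be given up for a relatively weak carbon-oxygen single bond. It expected less energy released than in an all-carbon case, and it thought the substituted alkene of the product would offset part of that. The reaction should still run downhill.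

For the energies, what follows is electronic energy at ωB97M-V/def2-TZVP on geometries from B3LYP-D3(BJ)/def2-SVP in the gas phase, with each barrier counted from the separated molecules, wherever nothing else is named. At the saddle point the reacting atoms form a ring of six atoms, endo in shape. The calculation gives a 26.5 kcal/mol barrier in electronic energy above the separated molecules at ωB97M-V/def2-TZVP//B3LYP-D3(BJ)/def2-SVP in the gas phase. On the height of the climb, the blind forecast of 26.0 kcal/mol for the barrier in electronic energy above the separated molecules at ωB97M-V/def2-TZVP//B3LYP-D3(BJ)/def2-SVP in the gas phase turned out 0.5 kcal/mol too low, which counts as a hit.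

Where does the count begin? Move the zero to where the partners already sit together, and the climb comes out as a 28.9 kcal/mol barrier in electronic energy above the complex of the two partners at ωB97M-V/def2-TZVP//B3LYP-D3(BJ)/def2-SVP in the gas phase. Counted from the complex of the two partners the barrier in electronic energy at B3LYP-D3(BJ)/def2-SVP in the gas phase is 3.8 kcal/mol higher than counted from the separated molecules. The depth of the complex is no sharp number here: in a double-zeta basis close partners borrow each other's basis functions, and that lowers both the complex and the transition state by a few kcal/mol against the separated molecules.

Now the level of theory. Level after level on the same structures (the saddle point and the minima on both sides, from B3LYP-D3(BJ)/def2-SVP), the barrier in electronic energy above the separated molecules in the gas phase reads 20.5 kcal/mol at B3LYP-D3(BJ)/def2-SVP, 27.7 kcal/mol at B3LYP/6-31G(d), 18.3 kcal/mol at PBE0-D3(BJ)/def2-SVP, 26.9 kcal/mol at ωB97X-D/def2-TZVP and 26.5 kcal/mol at ωB97M-V/def2-TZVP. Shift by shift, then. With B3LYP-D3(BJ)/def2-SVP as the reference, B3LYP/6-31G(d)//B3LYP-D3(BJ)/def2-SVP gives a barrier, counted from the separated molecules, that is 7.2 kcal/mol higher, in electronic energy in the gas phase. With B3LYP-D3(BJ)/def2-SVP as the reference, PBE0-D3(BJ)/def2-SVP//B3LYP-D3(BJ)/def2-SVP gives a barrier, counted from the separated molecules, that is 2.2 kcal/mol lower, in electronic energy in the gas phase. With B3LYP-D3(BJ)/def2-SVP as the reference, ωB97X-D/def2-TZVP//B3LYP-D3(BJ)/def2-SVP gives a barrier, counted from the separated molecules, that is 6.4 kcal/mol higher, in electronic energy in the gas phase.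

Solvent comes last. Going from the gas phase to a conductor-like polarizable continuum model of acetonitrile at B3LYP-D3(BJ)/def2-SVP, in electronic energy, moves the barrier, counted from the separated molecules, by 0.0 kcal/mol: the two values count as about the same. Going from the gas phase to the SMD (solvation model based on density) continuum model of acetonitrile at B3LYP-D3(BJ)/def2-SVP, in electronic energy, moves the barrier, counted from the separated molecules, by 0.3 kcal/mol: the two values count as about the same. Going from the gas phase to a conductor-like polarizable continuum model of toluene at B3LYP-D3(BJ)/def2-SVP, in electronic energy, moves the barrier, counted from the separated molecules, by 0.0 kcal/mol: the two values count as about the same. Going from the gas phase to the SMD (solvation model based on density) continuum model of toluene at B3LYP-D3(BJ)/def2-SVP, in electronic energy, moves the barrier, counted from the separated molecules, by 0.0 kcal/mol: the two values count as about the same.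

Where does the step lead? The path carries a reaction energy of -21.4 kcal/mol in electronic energy between the minima at the two ends of the path at B3LYP-D3(BJ)/def2-SVP in the gas phase. The step has a reaction energy of -22.4 kcal/mol in electronic energy between the minima at the two ends of the path at ωB97M-V/def2-TZVP//B3LYP-D3(BJ)/def2-SVP in the gas phase. The calculation shows a reaction energy of -28.2 kcal/mol in electronic energy between the separate, relaxed molecules of the two sides at ωB97M-V/def2-TZVP//B3LYP-D3(BJ)/def2-SVP in the gas phase. The blind forecast of -20.0 kcal/mol for the reaction energy in electronic energy between the separate, relaxed molecules of the two sides at ωB97M-V/def2-TZVP//B3LYP-D3(BJ)/def2-SVP in the gas phase turned out 8.2 kcal/mol too high.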